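What changes bond by bond in each of two reactions, and what barrier does the calculation give for each, from electronic energy through to free energy? The first reaction is drawn as `C[C:3]#[N:2].N[C:5](=O)[OH:11]>>C/[C:3](=[N:2]/[C:5](N)=O)[OH:11]`, and the second reaction as `O[C:6](O)=[O:9].N[CH:7]=O>>N[C:7](=O)[O:9][CH:6](O)O`. Labels mark the reacting atoms in each drawing, and the answer goes through them one reaction at a time.

The first reaction takes in acetonitrile, `C[C:3]#[N:2]`, and carbamic acid, `N[C:5](=O)[OH:11]`. Acetonitrile is a methyl group on a cyano group: C3 carries the methyl group and a triple bond to N2, and N2 carries nothing else. Carbamic acid has C5 at its centre, with an amino group, a carbonyl oxygen and the hydroxyl group O11 around it. Hydrogens sit on the methyl group, on the amino group and on O11. Two bonds form: N2-C5 and C3-O11. In the same step C5-O11 breaks, and C3-N2, a triple bond at the start, drops to a double bond. Read as a movement of atoms, O11 leaves C5 and arrives at C3 with its hydrogen still on it, while N2 takes over the place on C5 that O11 held. No bond to hydrogen is among the bonds that change. N2, C5, O11 and C3 form a ring of four atoms at the transition state. In the product N2 links C3 to C5. C3 now bears the methyl group, the hydroxyl group O11 and the double bond to N2, and C5 keeps its amino group and its carbonyl oxygen. The cyano group and the acid group of the start are gone, and a hydroxyl group on a carbon double-bonded to nitrogen stands in their place. All barriers here stand at ωB97M-V/def2-TZVP on geometries from B3LYP-D3(BJ)/def2-SVP in the gas phase; each barrier is counted from the separated molecules. Zero-point and thermal terms come from a frequency calculation at B3LYP-D3(BJ)/def2-SVP, at 298.15 K. The first reaction's barrier in kcal/mol: electronic energy 64.7; with zero-point energy 64.9; enthalpy 64.1; free energy (harmonic, 1 atm) 76.4; free energy (low modes after Grimme, 1 M) 74.5.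

The second reaction takes in carbonic acid, `O[C:6](O)=[O:9]`, and formamide, `N[CH:7]=O`. Carbonic acid has C6 at its centre, with two hydroxyl groups and a double bond to O9. Formamide has C7 at its centre, with an amino group, a carbonyl oxygen and the hydrogen H7. Hydrogens sit on the hydroxyl groups, on the amino group and at H7. Two bonds form here as well: C6-H7 and O9-C7. In the same step C7-H7 breaks, and C6-O9, a double bond at the start, drops to a single bond. Read as a movement of atoms, H7 leaves C7 and arrives at C6, while O9 takes over the place on C7 that H7 held. C6, O9, C7 and H7 form a ring of four atoms at the transition state, and a hydrogen is one of the four. In the product O9 is a bridge between C6 and C7. C6 now holds two hydroxyl groups, the former H7 and O9, all by single bonds, and C7 keeps its amino group and its carbonyl oxygen. The barrier of the second reaction, kind by kind, in kcal/mol: 69.7 (electronic energy), 68.4 (with zero-point energy), 67.6 (enthalpy), 80.2 (free energy, harmonic, 1 atm), 78.4 (free energy, low modes after Grimme, 1 M). Moving the standard state from 1 atm to 1 M lowers both free-energy barriers by 1.9 kcal/mol at 298.15 K (RT ln 24.46): in each reaction two molecules become one saddle point. The low modes' treatment after Grimme moves the first reaction's barrier by about +0.1 and the second's by about +0.1 kcal/mol in the last step, apart from the standard state.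

Read side by side, the drawings share a plan. In each, a multiple bond opens by one order, one of its atoms binds the central carbon of the partner, and a group leaves that carbon for the other atom of the multiple bond. The drawings part on what travels: a hydroxyl group in the first reaction, a lone hydrogen in the second. They part on what opens too: a triple bond between carbon and nitrogen in the first reaction, a double bond between carbon and oxygen in the second. The new bond at the receiving carbon goes to oxygen in the first reaction and to hydrogen in the second. For the hydroxyl shift and the hydrogen shift side by side, in the second reaction a hydrogen is among the atoms whose bonds form or break, in the first reaction none is; both start from two molecules and end as one; the two are paired because their electronic barriers lie within 5.0 kcal/mol, their heavy atoms within three, they share no molecule and are not of one class. The second reaction's barrier is the higher in both: by 5.0 kcal/mol in electronic energy and by 3.9 kcal/mol in free energy (low modes after Grimme, 1 M), a gap narrower by 1.1 kcal/mol. Step by step, the first reaction's barrier less the second's changes by +1.5 with zero-point energy, by 0.0 on the way to enthalpy, by -0.3 on the way to free energy and by -0.1 kcal/mol in the last step; a plus raises the first reaction's barrier against the second's. The largest of the four parts is that of zero-point energy; among pairs of this kind (a hydrogen at the changing bonds in one reaction alone; both from two molecules to one) chosen as this one is, computed alike, in which one step leads at all, it is that step in 57 of every 100. Zero-point energy shifts the second reaction's barrier by -1.3 and the first reaction's by +0.2 kcal/mol; the lower of the two steps is the second reaction's. C7-H7 sits on the formamide side of the second reaction as drawn, where it ties H7 to the carbon that also bears the amino group and the carbonyl oxygen. Counted off the drawings, the first reaction has six bonds to hydrogen at its start and the second five. The first reaction has six modes above 2,500 cm-1 in the two separate molecules and six at the saddle point; the second has five and four; in both the first count equals the number of bonds to hydrogen atoms; C7-H7, the one bond to hydrogen that breaks in the second reaction, stands beside one such mode that is missing at its saddle point; the first reaction has no bond to hydrogen that breaks and keeps every such mode. The first reaction's zero-point step has -0.3 from the modes above 2,500 cm-1 and +0.5 kcal/mol from all other modes together, the second's -5.0 and +3.7 kcal/mol: the part of the modes above 2,500 cm-1 is the lower in the second reaction. The zero-point step is the lower where a hydrogen is among the atoms whose bonds form or break, as in 67 of 100 pairs of this kind; here every pair of the kind is counted, whichever step leads, and only the two zero-point steps are compared. The modes above 2,500 cm-1 are the stretches of the bonds to hydrogen; in the second reaction the hydrogen whose bond breaks has no such stretch at the saddle point, and that stretch's zero-point energy comes off the barrier; the modes above 2,500 cm-1 put 4.7 kcal/mol between the two zero-point steps, and all other modes together close 3.2 kcal/mol of that gap again.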